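Notes to self on this hydrogen shift. On seeing the structures, the forecaster thought of a hydrogen moving across a diene unit. The step is `C=C/[CH:8]=[CH:3]\[CH:9]=[CH:1]/[CH2:4]OC(F)(F)F>>C=C[CH2:8]/[CH:3]=[CH:9]\[CH:1]=[CH:4]\OC(F)(F)F`. C4 is a saturated carbon that carries H4 and the trifluoromethoxy group, and it is joined to C1, the end of a chain of three conjugated double bonds. C8 sits inside that chain and carries the terminal vinyl group. H4-C4 breaks and H4-C8 forms. In the same step C4-C1 and C9-C3 each rise to a double bond, while C1-C9 and C3-C8 each drop to a single bond. In `C=C[CH2:8]/[CH:3]=[CH:9]\[CH:1]=[CH:4]\OC(F)(F)F` the trifluoromethoxy group stands on a double-bond carbon, and C8 is a methylene carbon between the vinyl group and the remaining diene.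

The forecaster compared the two ends. It reasoned that the product would give up the conjugation of the terminal vinyl group and would gain an oxygen lone pair conjugated with the diene. It expected only partial compensation, because the trifluoromethoxy oxygen should be a weak donor. The forecaster concluded that the step would be close to thermoneutral, perhaps slightly uphill. From this the forecaster inferred a central transition state with H4 roughly midway between C4 and C8. It expected the breaking bond to be slightly shorter than the forming one.

For the barrier, the forecaster reasoned from the unsubstituted parent system. It thought the parent shift would be costly because a flexible chain would have to fold into a tight cyclic array. It reasoned that the oxygen on C4 would weaken the bond to H4 somewhat, and it thought the extended conjugation would stabilize the delocalized transition state. The forecaster concluded that the barrier would lie a little below that of the parent.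

So there are three things to check: how high the barrier is, how long the two bonds to H4 are at the transition state, and where the transition state sits along the step.

Energies come first. For these, the level is ωB97M-V/def2-TZVP//B3LYP-D3(BJ)/def2-SVP in the gas phase and the energies are given in electronic energy, unless something else is named; a barrier is counted from the reactant at its lowest located minimum. The step as a whole comes with a reaction energy in electronic energy between the separate, relaxed molecules of the two sides at ωB97M-V/def2-TZVP//B3LYP-D3(BJ)/def2-SVP in the gas phase that comes to 3.1 kcal/mol. The calculation then places the transition state at a barrier of 38.8 kcal/mol in electronic energy above the reactant at its lowest located minimum at ωB97M-V/def2-TZVP//B3LYP-D3(BJ)/def2-SVP in the gas phase. The blind forecast of 34.0 kcal/mol for the barrier in electronic energy above the reactant at its lowest located minimum at ωB97M-V/def2-TZVP//B3LYP-D3(BJ)/def2-SVP in the gas phase came out 4.8 kcal/mol too low.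

Now the geometry, beginning with the bond that breaks. The path opens with an H4-C4 distance of 1.10 Å at the reactant end of the path, and the optimised structure of the transition state has an H4-C4 distance of 1.43 Å at the transition state. The forecast of 1.42 Å for H4-C4 came out 0.01 Å too short, which counts as a hit.

The bond that forms comes next. The transition state has an H4-C8 distance of 1.46 Å. The forecast of 1.45 Å for H4-C8 came out 0.01 Å too short, which counts as a hit. The other end of the path has an H4-C8 distance of 1.11 Å at the product end of the path.

Now the third thing to check, and a note on terms: bond orders are Wiberg bond orders in the IAO basis and charges are IAO charges, at B3LYP-D3(BJ)/def2-SVP. The two bonds to H4 stand at a bond order of 0.46 for H4-C4 at the transition state and a bond order of 0.43 for H4-C8. In the carbon chain, the transition state has a bond order of 1.37 for C4-C1 and a bond order of 1.52 for C9-C3. The other pair in the chain has a bond order of 1.40 for C1-C9 and a bond order of 1.30 for C3-C8.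

Charges next, atom by atom, each at the reactant end and then at the transition state. The migrating atom carries a charge of 0.14 e on H4 at the reactant end of the path and then a charge of 0.13 e on H4 at the transition state. The carbon it leaves carries a charge of -0.05 e on C4 at the reactant end of the path and then a charge of -0.01 e on C4 at the transition state. The carbon that receives it carries a charge of -0.14 e on C8 at the reactant end of the path and then a charge of -0.20 e on C8 at the transition state.

What does the whole path look like? Along the path the bonds change in one stage, and along the path H4-C4 and H4-C8 change together.

How far has each bond come at the top? H4-C4 has made 51% of its change in bond order at the transition state, and H4-C8 has made 46% of its change in bond order. The two forming and breaking bonds have made 49% of their change in bond order on average, with a synchronicity of 0.95 at the transition state. The blind forecast that the transition state would be central holds: the saddle point is central.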